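`Cc1ccc([C@@H:5]2[CH2:2][C:8](=O)[CH2:4]2)cc1`

Straight off the drawing, the groups at the reacting atoms: a para-tolyl group on C5, a carbonyl oxygen on C8, and plain methylene carbons at C2 and C4, in `Cc1ccc([C@@H:5]2[CH2:2][C:8](=O)[CH2:4]2)cc1>>Cc1ccc([CH:5]=[CH2:4])cc1.O=[C:8]=[CH2:2]`. The step drawn here, read from left to right, is a [2+2] cycloreversion of a cyclobutanone to a ketene and an alkene.

Reactant first. `Cc1ccc([CH:5]2[CH2:2][C:8](=O)[CH2:4]2)cc1` is a four-membered carbocycle running C5, C2, C8, C4 and back to C5. C8 is the carbonyl carbon, bonded to the two methylene carbons C2 and C4. C5 is the ring atom with no bond to C8. It carries one hydrogen and the aryl group, a benzene ring with a methyl group para to the point of attachment. C2 and C4 carry two hydrogens each and nothing else, and each of them is a ring neighbour of both C5 and C8. The ketone oxygen and the aryl group are the sole substituents on the ring.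

All four ring bonds are involved. Two of them break: C2-C5 and C4-C8. Note that these two are opposite edges of the ring and share no atom. The other two ring bonds survive as links: C2-C8 rises to a double bond, and C5-C4 rises to a double bond. No atom outside the ring takes part in a bond change, and no hydrogen moves.

Two molecules come out. The ketene `[CH2:2]=[C:8]=O` holds C2 and C8, with C8 bearing the oxygen and C2 as a terminal methylene. The styrene `[CH2:4]=[CH:5]c1ccc(C)cc1` holds C5 and C4, with C5 bearing the aryl group and its one hydrogen and C4 as a terminal methylene.

Both barriers are electronic energies in the gas phase, counted from the reactant at its lowest located minimum, on geometries from B3LYP-D3(BJ)/def2-SVP. At M06-2X/def2-TZVP this step's barrier is 44.5 kcal/mol, at ωB97M-V/def2-TZVP 47.7 kcal/mol: a move by +3.2 kcal/mol. For that change the class's median is +2.3 kcal/mol over 41 steps computed alike; eight of ten lie between +1.9 kcal/mol and +3.2 kcal/mol; this step lies at the upper edge of that span. A next step of this class computed alike: its barrier at M06-2X/def2-TZVP plus the class's median, give or take 0.9 kcal/mol, is what to expect at ωB97M-V/def2-TZVP: it held in eight of ten or more of these steps. Tried on this step: 46.8 kcal/mol expected, 47.7 kcal/mol found at ωB97M-V/def2-TZVP: off by 0.9 kcal/mol, inside the allowance.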